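On seeing the two structures, the forecaster thought of a cycloaddition in which a three-atom unit adds across a triple bond in a single event. The structures themselves say this much: partner A is `CC[C:1](=[N+:8]=[N-:5])C(=O)OC`, which bears C1, N5 and N8, and partner B is `N#C[C:9]#[C:2]C#N`, which bears C2 and C9. In the product `CC[C@@:1]1(C(=O)OC)[N:8]=[N:5][C:2](C#N)=[C:9]1C#N` the atoms C1, N8, N5, C2 and C9 make up a five-membered ring. C1 carries the ethyl group and the ester group, and each carbon of the triple bond carries a cyano group. The whole change, with its labels, is `CC[C:1](C(=O)OC)=[N+:8]=[N-:5].N#C[C:9]#[C:2]C#N>>CC[C@@:1]1(C(=O)OC)[N:8]=[N:5][C:2](C#N)=[C:9]1C#N`. Two new bonds are needed, C1-C9 and N5-C2.

The forecaster reasoned that the two cyano groups would leave the alkyne very poor in electrons and would bring its empty orbital down in energy. It thought that the diazo compound would be the donor, with its donor character gathered at the carbon end. The ester group was expected to damp this donor ability somewhat. The contact between the carbon end and the alkyne should then be the dominant one, the forecaster argued. From this the forecaster inferred a saddle point at which the carbon-carbon contact would be the closer one, while the nitrogen end would still be at a greater distance from its carbon. The forecaster also judged that so activated an alkyne and a strongly exothermic ring closure should mean a low barrier for this class of reaction. On the same grounds the forecaster expected an early transition state, with both new bonds still long.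

The calculation locates a saddle point at which the reacting atoms form a ring of five atoms, with the ester carbonyl group s-trans to the reacting C1-N8 double bond, and with a single imaginary frequency of 368i cm-1. The geometry is the natural place to begin. At the carbon end the optimised structure has C1-C9 at 2.19 Å at the transition state, against C1-C9 at 1.51 Å at the product end of the path. For this distance, the blind forecast of 2.20 Å for C1-C9 at the transition state was 0.01 Å too long, which counts as a hit. At the nitrogen end the same structure shows N5-C2 at 2.30 Å, and the ring closes with N5-C2 at 1.43 Å at the product end of the path. The blind forecast of 2.55 Å for N5-C2 at the transition state was 0.25 Å too long.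

Distances alone do not say how much bonding is present, and for that a definition is required: by bond order is meant the Wiberg bond order in the IAO basis, by charge the IAO charge, at B3LYP-D3(BJ)/def2-SVP. By this count the carbon end shows a C1-C9 bond order of 0.32 at the transition state, and the nitrogen end an N5-C2 bond order of 0.25. Expressed as progress, on average the two forming bonds stand at 28% of their change in bond order. The calculation also assigns a synchronicity of 0.82 at the transition state, and along the path the bonds change in one stage. The bonds that give way can be followed in the same terms: the alkyne keeps a C9-C2 bond order of 2.21 at the transition state, and the diazo unit has a C1-N8 bond order of 1.24 and an N8-N5 bond order of 2.34. Concerning the place of the saddle point on the path, the blind forecast that the transition state would be early holds: the saddle point is early.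

The frontier orbitals and the charge can be stated as computed quantities. Between the two molecules, the gap from the HOMO of partner B to the LUMO of partner A at B3LYP-D3(BJ)/def2-SVP, 7.3 eV, is larger than the gap from the HOMO of partner A to the LUMO of partner B at B3LYP-D3(BJ)/def2-SVP, 3.0 eV. At the saddle point partner A has given up 0.26 e of charge at the transition state.

What remains is the energy, and its convention comes before any value: energies are given in electronic energy at ωB97M-V/def2-TZVP//B3LYP-D3(BJ)/def2-SVP in the gas phase, unless something else is named, and a barrier is counted from the separated molecules. Ring formation is accompanied by a -49.0 kcal/mol reaction energy in electronic energy between the separate, relaxed molecules of the two sides at ωB97M-V/def2-TZVP//B3LYP-D3(BJ)/def2-SVP in the gas phase. For the climb to the saddle point the calculation finds a barrier in electronic energy above the separated molecules at ωB97M-V/def2-TZVP//B3LYP-D3(BJ)/def2-SVP in the gas phase that comes to 9.9 kcal/mol. Set against this value, the blind forecast of 11.0 kcal/mol for the barrier in electronic energy above the separated molecules at ωB97M-V/def2-TZVP//B3LYP-D3(BJ)/def2-SVP in the gas phase was 1.1 kcal/mol too high, which counts as a hit.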